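`COC(=O)[C:8]1=[CH:3][C@H:4]2[C@@H](Br)[C@@H](C)[C@@H:1]1[O:7][C:6]2=O`

Student: This bicyclic adduct loses carbon dioxide; what happens to its bonds along the way, and how high is the climb?

Tutor: Start with the bonds. Two bonds have to break, C4-C6 and C1-O7, and no bond forms between atoms that were apart. Here is the step as drawn: `COC(=O)[C:8]1=[CH:3][C@H:4]2[C@@H](Br)[C@@H](C)[C@@H:1]1[O:7][C:6]2=O>>COC(=O)[C:8]1=[CH:1][C@H](C)[C@H](Br)[CH:4]=[CH:3]1.O=[C:6]=[O:7]`.

The step drawn here, read from left to right, is a retro-Diels-Alder loss of carbon dioxide from the bicyclic adduct of a 2-pyrone and an alkene.

Let us read the reactant slowly. It has a six-membered carbon ring, spanned by a bridge of one oxygen and one carbon. C6 is the carbonyl carbon of that bridge, bonded to C4 on one side and to O7 on the other, and O7 is tied to C1. So C1 and C4 are the bridgehead atoms. The ring also carries the double bond C3-C8, with the ester group on C8. The methyl group stands on the ring carbon next to C1, and the bromine on the ring carbon next to C4.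

With C4-C6 and C1-O7 broken, C6 and O7 leave with the carbonyl oxygen as carbon dioxide, and O7-C6 rises to a double bond. In the ring that stays, C4-C3 rises to a double bond, C8-C1 rises to a double bond, and C3-C8 drops to a single bond. That much the drawing tells us; the rest comes from the calculation.

For the numbers to come, unless something else is named, an energy here is an electronic energy at B3LYP-D3(BJ)/def2-SVP in the gas phase, and a barrier is counted from the minimum at the reactant end of the path. Also, by bond order is meant the Wiberg bond order in the IAO basis.

Watch C4-C6 and C1-O7. In the calculation, at 2% of the stretch of the path in which the bonds change the electronic energy at B3LYP-D3(BJ)/def2-SVP in the gas phase is 9.4 kcal/mol above the minimum at the reactant end of the path, with C4-C6 at 1.55 Å (bond order 0.89), C1-O7 at 1.60 Å (0.82).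

Where does the transition state lie? The transition state lies at 51% of the stretch of the path in which the bonds change.

How high does it stand? The computed climb comes out as a 31.9 kcal/mol barrier in electronic energy above the minimum at the reactant end of the path at B3LYP-D3(BJ)/def2-SVP in the gas phase, beside a 38.4 kcal/mol barrier in electronic energy above the minimum at the reactant end of the path at ωB97M-V/def2-TZVP//B3LYP-D3(BJ)/def2-SVP in the gas phase.

How far have the bond changes come at that point? Judged by how far the bond changes have come at the transition state, 55% on average (under 40% early, over 60% late), the transition state is central; the per cent of the stretch says where it lies on the way, which is another measure.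

Do C4-C6 and C1-O7 break together, or one after the other? Along the path C4-C6 lags behind C1-O7. In numbers, C1-O7 reaches half of its change at 39% of the stretch of the path in which the bonds change, and C4-C6 reaches half of its change at 57% of that stretch.

The path has a single stage.

Look again at C4-C6 and C1-O7. Next, at 76% of the stretch of the path in which the bonds change the electronic energy at B3LYP-D3(BJ)/def2-SVP in the gas phase is 23.5 kcal/mol above the minimum at the reactant end of the path, with C4-C6 at 2.14 Å (bond order 0.21), C1-O7 at 2.32 Å (0.08). The point at 76% of that stretch is not the path's end: its energy stands 35.0 kcal/mol above the minimum at the product end of the path. For the whole step, the calculation gives a reaction energy in electronic energy between the minima at the two ends of the path at B3LYP-D3(BJ)/def2-SVP in the gas phase that comes to -11.5 kcal/mol.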